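Let us start with the two molecules on the board, `[CH:8]#[N+:2][S-:5]` and `COC(=O)[C:9]#[C:6]c1ccccc1`. In the first, C8 carries one hydrogen and a triple bond to N2, and N2 is joined to S5; the formal positive charge stands on N2 and the formal negative charge on S5. In the second, the ester group sits on C9 and the phenyl ring on C6, at the two ends of a triple bond. Now we draw the right-hand side, `COC(=O)[c:9]1[cH:8][n:2][s:5][c:6]1-c1ccccc1`. Reading across, C8-C9 forms and S5-C6 forms, so the atoms C8, N2, S5, C6 and C9 close a ring of five. The ester group stays on C9, the phenyl ring stays on C6, and the hydrogen stays on C8. As drawn, from left to right, this step is a 1,3-dipolar cycloaddition of a nitrile sulfide to an alkyne.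

We have three levels to write up, so let us put the open questions on the board first. How high is the saddle point? How much energy separates the two sides of the step? And how far do these numbers differ from level to level? The saddle point and the minima on both sides are optimised at B3LYP-D3(BJ)/def2-SVP, the geometry's own level. The other two levels are single points on those geometries. Barriers are counted from the separated molecules; unless something else is named they are given in electronic energy, in the gas phase, at B3LYP-D3(BJ)/def2-SVP.

We begin with the first column. For the climb to the saddle point, the calculation finds a 4.0 kcal/mol barrier in electronic energy above the separated molecules at B3LYP-D3(BJ)/def2-SVP in the gas phase. Across the step as a whole, we note a reaction energy of -86.2 kcal/mol in electronic energy between the separate, relaxed molecules of the two sides at B3LYP-D3(BJ)/def2-SVP in the gas phase.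

Our second column holds a single point, and for the saddle point the calculation now has a 9.0 kcal/mol barrier in electronic energy above the separated molecules at ωB97M-V/def2-TZVP//B3LYP-D3(BJ)/def2-SVP in the gas phase. Across the step, the entry in this column is a reaction energy of -91.6 kcal/mol in electronic energy between the separate, relaxed molecules of the two sides at ωB97M-V/def2-TZVP//B3LYP-D3(BJ)/def2-SVP in the gas phase. Set against B3LYP-D3(BJ)/def2-SVP, ωB97M-V/def2-TZVP//B3LYP-D3(BJ)/def2-SVP raises the barrier, counted from the separated molecules, by 5.0 kcal/mol, both in electronic energy in the gas phase.

The third column is the other single point. Here the saddle point carries an 11.3 kcal/mol barrier in electronic energy above the separated molecules at ωB97X-D/def2-TZVP//B3LYP-D3(BJ)/def2-SVP in the gas phase. Across the step, this column holds a reaction energy of -88.7 kcal/mol in electronic energy between the separate, relaxed molecules of the two sides at ωB97X-D/def2-TZVP//B3LYP-D3(BJ)/def2-SVP in the gas phase. Set against B3LYP-D3(BJ)/def2-SVP, ωB97X-D/def2-TZVP//B3LYP-D3(BJ)/def2-SVP raises the barrier, counted from the separated molecules, by 7.2 kcal/mol, both in electronic energy in the gas phase.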